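`C[C:2]#[N+:8][O-:9].CC[C:4]#[C:3]C>>CC[c:4]1[o:9][n:8][c:2](C)[c:3]1C`

`[CH:2]#[N+:8][O-:9].CC[C:4]#[C:3]C>>CC[c:4]1[o:9][n:8][cH:2][c:3]1C`

The two reactions drawn here belong to one class: read from left to right, each is a 1,3-dipolar cycloaddition of a nitrile oxide to an alkyne.

The one change between the two structures sits on C2: the methyl member carries a methyl group on that carbon, and the hydrogen member carries a hydrogen atom there. C2 is the carbon end of the nitrile oxide, triple-bonded to N8, which is bonded to O9; N8 carries the formal positive charge and O9 the negative one. The alkyne partner is identical in both members: C3 and C4 share the triple bond, with a methyl group on C3 and an ethyl group on C4. In both reactions two bonds form, C2-C3 and O9-C4, while C2-N8 and C3-C4 each drop to a double bond. The changed group stands directly on an atom that gains a new bond. Each product is an isoxazole, a five-membered ring of O9, N8, C2, C3 and C4, with the methyl group on C3 and the ethyl group on C4; C2 bears the methyl group in the methyl member's product and the hydrogen atom in the hydrogen member's.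

The energies at both levels rest on the geometries optimised at B3LYP-D3(BJ)/def2-SVP; at 1.0 kcal/mol or less a gap counts as too close to call; the barriers are told in electronic energy, in the gas phase; a barrier means, for both members, the height above the separated molecules. The methyl member's barrier stands at 19.7 kcal/mol and the hydrogen member's at 18.6 kcal/mol at B3LYP/def2-SVP; the hydrogen member's is the lower by 1.1 kcal/mol. At B3LYP-D3(BJ)/def2-SVP one finds a barrier of 13.5 kcal/mol for the methyl member and of 13.6 kcal/mol for the hydrogen member: the two lie 0.1 kcal/mol apart, too close to call. The change from B3LYP/def2-SVP to B3LYP-D3(BJ)/def2-SVP moves the methyl member's barrier by -6.2 kcal/mol and the hydrogen member's by -5.0 kcal/mol; the gap between the two, counted as the hydrogen member's barrier less the methyl member's, changes from -1.1 kcal/mol to +0.1 kcal/mol, by 1.2 kcal/mol. For the 101 pairs counted in this class, which 82 reactions make up, a barrier's move has a median size of 6.1 kcal/mol, a gap's move one of 0.5 kcal/mol, and eight of ten gaps move by no more than 1.0 kcal/mol; the order that is called at B3LYP/def2-SVP, in 51 pairs, stands at B3LYP-D3(BJ)/def2-SVP in 40, is turned round in none and is too close to call in 11; this pair is among those counted. Should a further pair of this class come up, carry the gap over from B3LYP/def2-SVP to B3LYP-D3(BJ)/def2-SVP unchanged and allow 1.0 kcal/mol, which covers eight cases of ten; against a gap's 0.5 kcal/mol, a barrier's own median move is 6.1 kcal/mol: twice as much or more; how true either level is lies outside these numbers. This pair's gap moves by 1.2 kcal/mol, beyond the 1.0 kcal/mol that eight of ten keep; the order of the two is called at B3LYP/def2-SVP and too close to call at B3LYP-D3(BJ)/def2-SVP.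

How often such an estimate holds was counted on some computed cases of the class; for further cases it may hold less often.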